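In `Clc1ccc(/[CH:6]=[CH:2]/[CH2:5][N:7]=[N+:9]=[N-:4])cc1>>Clc1ccc([C@@H:6]([N:4]=[N+:9]=[N-:7])[CH:2]=[CH2:5])cc1`, what does it take to make N4-C6 and break N7-C5?

The step drawn here, read from left to right, is a [3,3]-sigmatropic shift of an allylic azide (Winstein rearrangement).

Take the reactant. It carries an azide chain of three nitrogens, N7, N9 and N4, drawn with a formal plus charge on the central N9 and a formal minus charge on the terminal N4. N7 is bonded to C5, a methylene carbon, and C5 is bonded to C2. C2 is joined by a trans double bond to C6, and C6 carries a benzene ring with a chlorine para to it. N4 is the atom that takes the new bond: N4-C6 forms, and N7-C5 breaks. C2-C6 drops to a single bond, and C5-C2 rises to a double bond. In the product the azide chain runs N4, N9, N7 outwards from C6, with the formal minus charge on N7. C6 now bears one hydrogen, the chlorinated ring, the azide and the vinyl group of C2 and C5, and it is drawn with a defined configuration. C5 is the terminal methylene of that vinyl group.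

A solvent model enters by single points alone, on the geometries optimised in the gas phase; each barrier stands above the reactant at its lowest located minimum; every barrier here is an electronic energy at B3LYP-D3(BJ)/def2-SVP. This step has a barrier of 25.3 kcal/mol in the gas phase and one of 24.1 kcal/mol in a conductor-like polarizable continuum model of toluene, and the shift is -1.2 kcal/mol. Looking at all 140 counted steps of this class, the median of the shifts is -0.9 kcal/mol, and -1.4 kcal/mol to -0.4 kcal/mol is the span of eight in ten; this step, itself counted, lies within that span. If a further step of this class is in question, take 0.9 kcal/mol off its barrier in the gas phase to estimate the one in the conductor-like model of toluene, in most cases within 0.5 kcal/mol, the farthest that the span runs from its median; the margin is on the shift alone, not on how true the continuum model is; at 0.5 kcal/mol the margin is over half of the median's 0.9 kcal/mol: the rule says which way the barrier shifts rather than how far. Worked through for this step, 25.3 kcal/mol less 0.9 kcal/mol equals 24.4 kcal/mol, while the conductor-like model of toluene gives 24.1 kcal/mol; the two lie 0.3 kcal/mol apart, inside the margin; without the 0.9 kcal/mol of the rule the gap is 1.2 kcal/mol.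

How often such an estimate holds was counted on some computed cases of the class; for further cases it may hold less often.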